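In the reaction `C[C@H:6]1[CH2:4][C:8](c2ccncc2)=[N:3]1>>C/[CH:6]=[N:3]\[C:8](c1ccncc1)=[CH2:4]` one bond has to be broken, C4-C6, and no bond has to be made between atoms that were apart. The reactant `C[C@H:6]1[CH2:4][C:8](c2ccncc2)=[N:3]1` is a four-membered ring in which N3 is bonded to C8 and C6, and C4 is bonded to C8 and C6. C8 carries a double bond to N3 and the pyridine ring, which is joined through its carbon opposite the pyridine nitrogen. C6 carries a methyl group and one hydrogen and is the stereocentre of the reactant, while C4 is a methylene carbon. The pyridine ring holds no labelled atom and stays as drawn on both sides of the arrow.

With C4-C6 broken, C4 and C6 each lack a bond, and the drawn product settles this with two double bonds. C4-C8 rises to a double bond, which turns C4 into a terminal methylene end. N3-C6 rises to a double bond, so C6 becomes an imine carbon bearing the methyl group and its hydrogen. C8-N3 drops to a single bond, which then links the two double bonds of the chain. The product `[CH2:4]=[C:8](/[N:3]=[CH:6]\C)c1ccncc1` is therefore an open chain that reads C6, N3, C8, C4, with a double bond at each end of that sequence and the pyridine ring still on C8. C6 has three neighbours in the product and is no stereocentre there. Each ring atom of the reactant thus has a bond that changes, and the hydrogens and the methyl group stay where they are drawn. What the structures leave open is the height of the saddle point between them, and that takes a calculation.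

Each number in a solvent rests on single points at the gas-phase geometries, in electronic energy at B3LYP-D3(BJ)/def2-SVP, and is set against the gas phase; the barrier is counted from the minimum at the reactant end of the path; up to 0.5 kcal/mol counts as about the same. The calculation finds for this ring opening a barrier of 38.1 kcal/mol in the gas phase. For acetonitrile, the conductor-like model raises the barrier by 0.1 kcal/mol; SMD raises it by 1.0 kcal/mol: the first counts as about the same as in the gas phase. For toluene, the conductor-like model leaves the barrier unchanged to the tenth of a kcal/mol; SMD raises it by 0.8 kcal/mol: the first counts as about the same as in the gas phase. Acetonitrile and toluene leave the barrier about where the other does, 0.1 kcal/mol apart, both in the conductor-like model. By charge is meant the IAO charge. The labelled atoms are N3, C4, C6 and C8, which make up the ring as drawn in the reactant, and the bonds that change at them are C4-C6, C4-C8, N3-C6 and C8-N3. Signs aside, the labelled atoms bear 0.11 e more charge at the transition state than at the reactant end of the path. Of every 100 steps computed alike whose labelled atoms bear over 0.10 e more charge, signs aside, at the transition state, acetonitrile in the conductor-like model lowers the barrier in 64, leaves it about the same in 20 and raises it in 16: this step is one of the 20 with about the same barrier; in SMD acetonitrile raises this step's barrier.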